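I read the reaction as drawn: `CNC(=O)/[C:2](=[CH:8]\COC[CH:3]=[CH2:5])[CH:1]=[CH2:4]>>CNC(=O)[C:2]1=[CH:1][CH2:4][CH2:5][C@@H:3]2COC[C@H:8]21`.

C2 carries the methylamide group and is double-bonded to C8. C1 sits next to C2 and is double-bonded to the methylene end C4. C8 carries a methylene group, then an ether oxygen, then a second methylene group, and that chain ends at C3. C3 is double-bonded to the methylene end C5. So one molecule holds the four-carbon run C4, C1, C2, C8 and, at the end of the ether chain, the pair C3 and C5.

Which bonds change? C8-C3 forms. C4-C5 forms. C2-C1 rises to a double bond. C8-C2 drops to a single bond. C1-C4 drops to a single bond. C3-C5 drops to a single bond. The product has a six-membered carbon ring, made of C2, C1, C4, C5, C3 and C8. A five-membered ring holding the oxygen shares the C8-C3 bond with it.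

As drawn, from left to right, this step is an intramolecular Diels-Alder reaction.

The saddle point and the minima on both sides were optimised at B3LYP-D3(BJ)/def2-SVP in gas phase. Every other level is a single point on those geometries. At the saddle point the ring fusion is trans.

I have three questions now. How high is the barrier at the geometry's own level? What does each other level give for this step? How far does each of those stand from the first number?

I need an energy now. Unless something else is named, barriers are counted from the reactant at its lowest located minimum and given in electronic energy, in the gas phase, at B3LYP-D3(BJ)/def2-SVP. For this step the calculation finds a 21.0 kcal/mol barrier in electronic energy above the reactant at its lowest located minimum at B3LYP-D3(BJ)/def2-SVP in the gas phase.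

The next level changes the basis set alone. That single point gives a 21.1 kcal/mol barrier in electronic energy above the reactant at its lowest located minimum at B3LYP-D3(BJ)/6-31G(d)//B3LYP-D3(BJ)/def2-SVP in the gas phase. Then I change both functional and basis set. This single point gives a 23.6 kcal/mol barrier in electronic energy above the reactant at its lowest located minimum at M06-2X/6-311+G(d,p)//B3LYP-D3(BJ)/def2-SVP in the gas phase. One level remains. Its single point comes to a 25.4 kcal/mol barrier in electronic energy above the reactant at its lowest located minimum at ωB97X-D/def2-TZVP//B3LYP-D3(BJ)/def2-SVP in the gas phase.

Now the other end of the path. Where does the product lie against the reactant? The geometry's own level has a -35.9 kcal/mol reaction energy in electronic energy between the reactant and the product, each at its lowest located minimum at B3LYP-D3(BJ)/def2-SVP in the gas phase. The changed basis set has a -35.9 kcal/mol reaction energy in electronic energy between the reactant and the product, each at its lowest located minimum at B3LYP-D3(BJ)/6-31G(d)//B3LYP-D3(BJ)/def2-SVP in the gas phase. The third level has a -38.2 kcal/mol reaction energy in electronic energy between the reactant and the product, each at its lowest located minimum at M06-2X/6-311+G(d,p)//B3LYP-D3(BJ)/def2-SVP in the gas phase. The fourth has a -39.8 kcal/mol reaction energy in electronic energy between the reactant and the product, each at its lowest located minimum at ωB97X-D/def2-TZVP//B3LYP-D3(BJ)/def2-SVP in the gas phase.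

Back to the barrier, and to my third question. I keep the same order of levels. In electronic energy in the gas phase, the change from B3LYP-D3(BJ)/def2-SVP to B3LYP-D3(BJ)/6-31G(d)//B3LYP-D3(BJ)/def2-SVP moves the barrier, counted from the reactant at its lowest located minimum, by 0.1 kcal/mol: the two values count as about the same. Then, in electronic energy in the gas phase, the change from B3LYP-D3(BJ)/def2-SVP to M06-2X/6-311+G(d,p)//B3LYP-D3(BJ)/def2-SVP raises the barrier, counted from the reactant at its lowest located minimum, by 2.6 kcal/mol. Finally, in electronic energy in the gas phase, the change from B3LYP-D3(BJ)/def2-SVP to ωB97X-D/def2-TZVP//B3LYP-D3(BJ)/def2-SVP raises the barrier, counted from the reactant at its lowest located minimum, by 4.4 kcal/mol.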